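A: Every bond stays in place across this step, and the start and the end carry one drawing: `c1(-c2nc(-c3sccc3)no2)[c:5]([n:2](-[c:3]2[cH:1]ccc([c:9]2[CH3:4])C)[n:7]n1)[NH2:8]`.

B: The triazole keeps its amino group and its oxadiazole, and the oxadiazole keeps its thiophene; the aryl ring, with its methyl groups, turns about N2-C3.

A: What happens here is a turn around the bond between two aromatic rings, through the plane.

B: Next to the axis, C5 bears an amino group, N7 is bare, C9 bears a methyl group and C1 bears a hydrogen. In the flat form C5 lines up with C1, and N7 with C9.

A: The source of both geometries and energies is OrbMol v2, a neural network potential.

B: Before those results, take the blind forecast.

A: The forecaster reasoned that the amino group and the ortho methyl would avoid each other at the start, leaving the rings steeply twisted but not quite perpendicular. Weak attraction between methyl hydrogens such as H4 and the lone pair of N7, with a little residual conjugation, seemed likely to hold that twist. The requested passage looked like the gentler of the flat ones, with the large groups placed diagonally, the methyl pressing on bare N7 and the amino group pressing more firmly on H1. The triazole, splaying its outer bonds, was judged to relieve both contacts better than a larger ring would. The amino group could also tilt its hydrogens, such as H8, away from H1, and the angles at C3 and N2 could open. Flat overlap between the rings was thought to repay a little of the cost, leaving a moderate barrier set by the double ortho contact.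

B: Now the calculation, beginning with the ring planes. The angle between the two ring planes goes from about 70° at the start to 5° at the saddle and to about 65° at the end. The torsion C5-N2-C3-C9 measures 175° at the saddle.

A: The potential imitates ωB97M-V/def2-TZVPD.

B: Next come the contacts on each edge. Where C5 passes C1, the nearest approach is H8···H1 at 1.83 Å. On the edge where N7 faces C9, the closest contact at the transition state is N7···H4 at 2.37 Å.

A: The bond and the angle at the axis follow. At the saddle point the angle N2-C3-C9 comes to 122°; it is 119° at the start and 119° at the end. At the transition state N2-C3 stands at 1.44 Å; it is 1.43 Å at the start and 1.43 Å at the end.

B: Gas-phase electronic energy is meant, counted from the starting minimum.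

A: The calculation gives an 11.5 kcal/mol barrier.

B: The path was followed from one initial conformer.

A: The end minus the start comes to 0.0 kcal/mol, and the two count as level.

B: Now the verdicts. On the barrier the forecaster offered 7.5 kcal/mol, which is 4.0 kcal/mol too low. For the twist at the start the guess was 75°, about 5° too wide.

A: One limit remains. The passage with C5 facing C9 was not computed.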